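A: Start with what the drawing shows. The reactant `C[C:8]1=[C:9](N)[CH2:5][NH:4][CH:6]1N` is a ring of five atoms. N4 sits between the methylene C5 and the carbon C6, and C6 carries an amino group outside the ring. C8 bears a methyl group, C9 an amino group, and a double bond is drawn between these two carbons.

B: And what has to happen?

A: Two ring bonds go. C6-C8 breaks and C5-C9 breaks. That leaves two fragments, `N[CH-:6][NH+:4]=[CH2:5]` and `C[C-:8]=[C:9]=[NH2+]`, each drawn with a positive and a negative formal charge. The five reacting atoms are the ring itself.

B: What would one say from the structures alone?

A: The forecaster reasoned that two charge-separated fragments should lie high above the cyclic reactant, so the barrier would have to lie above that gap. The forecaster argued that C6 has two nitrogen neighbours to share what develops there, while C5 was mistakenly thought to have no such support as a plain methylene, though C5 does have one nitrogen neighbour, N4. It therefore expected C6-C8 to give way before C5-C9. The forecaster judged that a strongly uphill step should have a late transition state. The second cleavage was expected to come without any hidden intermediate, so the path should run in one stage.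

B: Then walk the path. Two conventions, please.

A: On energies, unless something else is named, an energy here is an electronic energy at B3LYP-D3(BJ)/def2-SVP in the gas phase, and a barrier is counted from the minimum at the reactant end of the path. On the bonds, by bond order is meant the Wiberg bond order in the IAO basis.

B: Take a point on the climb and look at both ring bonds side by side.

A: The calculation gives this much: at 24% of the stretch of the path in which the bonds change the electronic energy at B3LYP-D3(BJ)/def2-SVP in the gas phase is 48.3 kcal/mol above the minimum at the reactant end of the path, with C6-C8 at 1.89 Å (bond order 0.80), C5-C9 at 1.86 Å (0.82).

B: Next I want the same two bonds near the top of the profile.

A: There, at 75% of that stretch the energy is 90.5 kcal/mol, with C6-C8 at 2.51 Å (bond order 0.18), C5-C9 at 2.47 Å (0.20).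

B: Where along this stretch is the saddle point?

A: By the calculation, the transition state comes at 74% of the stretch of the path in which the bonds change. On its position: the blind forecast that the transition state would be late holds: judged by how far the bond changes have come, the transition state is late.

B: And how do the two cleavages compare at that geometry?

A: The calculation finds that C6-C8 and C5-C9 are about equally far along at the transition state. On the sequence: the blind forecast that C6-C8 would change before C5-C9 along the path does not hold: along the path C6-C8 and C5-C9 change together.

B: Any pause on the way?

A: On the shape of the path: the forecast that the path would run in one stage holds: along the path the bonds change in one stage.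

B: Now the height.

A: The calculation gives a 90.5 kcal/mol barrier in electronic energy above the minimum at the reactant end of the path at B3LYP-D3(BJ)/def2-SVP in the gas phase. A single-point energy on the same geometry gives a 97.8 kcal/mol barrier in electronic energy above the minimum at the reactant end of the path at ωB97M-V/def2-TZVP//B3LYP-D3(BJ)/def2-SVP in the gas phase.

B: And the forecast of that number?

A: On the barrier: the blind forecast of 52.0 kcal/mol for the barrier in electronic energy above the minimum at the reactant end of the path at B3LYP-D3(BJ)/def2-SVP in the gas phase came out 38.5 kcal/mol too low.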